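`COc1ccc(N2[CH2:4][CH:5]=[CH:3][CH2:8]2)cc1`

Student: Which number is "the barrier" of this step, when one saddle point can be quoted in several ways?

Tutor: Start with the drawing, before any energy. The five-membered ring holds one nitrogen, and that nitrogen carries a benzene ring with a methoxy group opposite the nitrogen. Beside the nitrogen sit C4 and C8, two methylene ends. C4 bears H4, C8 bears H8, and between them lies the double bond C5-C3. The reaction is `COc1ccc(N2[CH2:4][CH:5]=[CH:3][CH2:8]2)cc1>>COc1ccc(-n2[cH:4][cH:5][cH:3][cH:8]2)cc1.[H][H]`.

As drawn, from left to right, this step is a loss of dihydrogen from a five-membered ring (a 1,4-elimination across the ring).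

H4-C4 and C8-H8 break, and H4-H8 forms. Inside the ring, C4-C5 and C3-C8 gain double-bond character, and C5-C3 drops to a single bond. How high is the saddle point of this change? How far does that figure move with the kind of energy? And from which minimum is it counted?

Each figure below belongs to the same saddle point, and each stands only with its kind of energy and its starting point named. The level is ωB97M-V/def2-TZVP//B3LYP-D3(BJ)/def2-SVP in the gas phase and the energies are given in electronic energy, unless something else is named; a barrier is counted from the reactant at its lowest located minimum. The step faces a barrier of 53.1 kcal/mol in electronic energy above the reactant at its lowest located minimum at ωB97M-V/def2-TZVP//B3LYP-D3(BJ)/def2-SVP in the gas phase.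

Now take the kinds of energy one at a time. The first correction leaves the step with a barrier of 48.4 kcal/mol in electronic energy with zero-point energy above the reactant at its lowest located minimum at ωB97M-V/def2-TZVP//B3LYP-D3(BJ)/def2-SVP in the gas phase. Seen as a shift, going from electronic energy to electronic energy with zero-point energy at B3LYP-D3(BJ)/def2-SVP in the gas phase lowers the barrier, counted from the reactant at its lowest located minimum, by 4.7 kcal/mol.

Thermal terms come next, and the step stands at a barrier of 47.9 kcal/mol in enthalpy above the reactant at its lowest located minimum at ωB97M-V/def2-TZVP//B3LYP-D3(BJ)/def2-SVP in the gas phase. As a shift, going from electronic energy to enthalpy at B3LYP-D3(BJ)/def2-SVP in the gas phase lowers the barrier, counted from the reactant at its lowest located minimum, by 5.2 kcal/mol.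

The free energy brings a barrier of 48.9 kcal/mol in free energy (harmonic, 1 atm) above the reactant at its lowest located minimum at ωB97M-V/def2-TZVP//B3LYP-D3(BJ)/def2-SVP in the gas phase. The low modes get their own treatment in the next figure, a barrier of 48.8 kcal/mol in free energy (low modes after Grimme, 1 atm) above the reactant at its lowest located minimum at ωB97M-V/def2-TZVP//B3LYP-D3(BJ)/def2-SVP in the gas phase.

One choice remains. A standard state is the reference concentration at which a dissolved species is taken to stand when its free energy is quoted. With that reference, the harmonic treatment brings a barrier of 48.9 kcal/mol in free energy (harmonic, 1 M) above the reactant at its lowest located minimum at ωB97M-V/def2-TZVP//B3LYP-D3(BJ)/def2-SVP in the gas phase. The treatment of the low modes brings a barrier of 48.8 kcal/mol in free energy (low modes after Grimme, 1 M) above the reactant at its lowest located minimum at ωB97M-V/def2-TZVP//B3LYP-D3(BJ)/def2-SVP in the gas phase.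

Where does the count begin? This step has one reactant, and the path has a minimum of its own at the reactant end. Counted from there, the step has a barrier of 53.2 kcal/mol in electronic energy above the minimum at the reactant end of the path at ωB97M-V/def2-TZVP//B3LYP-D3(BJ)/def2-SVP in the gas phase.

Where does the step lead? The path shows a 7.3 kcal/mol reaction energy in electronic energy between the minima at the two ends of the path at B3LYP-D3(BJ)/def2-SVP in the gas phase. It also shows a 7.3 kcal/mol reaction energy in electronic energy between the minima at the two ends of the path at ωB97M-V/def2-TZVP//B3LYP-D3(BJ)/def2-SVP in the gas phase.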